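The forecaster thought first of a very reactive three-atom dipole on seeing the two structures of this step. As drawn, the step is `C[C:8]#[N+:5][CH2-:9].CS(=O)(=O)[C:2](C)=[CH2:4]>>CS(=O)(=O)[C@@:2]1(C)[CH2:9][N:5]=[C:8](C)[CH2:4]1`.

The step drawn here, read from left to right, is a 1,3-dipolar cycloaddition of a nitrile ylide to an alkene.

Partner A is `[CH2-:9][N+:5]#[C:8]C`, which bears N5, C8 and C9, and partner B is `[CH2:4]=[C:2](C)S(C)(=O)=O`, which bears C2 and C4.

What can be read off the drawing? N5 carries a formal positive charge and C9 a formal negative one, and C8 bears a methyl group. In partner B, C2 bears a methyl group and a methylsulfonyl group, while C4 is a terminal methylene. Two bonds form, C8-C4 and C9-C2, so a five-membered ring closes. In that ring N5 is doubly bonded to C8, and C4-C2 drops to a single bond.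

What contacts should the saddle point have? The forecaster reasoned that C8-C4 joins an open terminal methylene to a linear nitrile carbon, and it expected a short contact there. The forecaster reasoned that C9-C2 must form at a carbon that is becoming quaternary. The sulfonyl and methyl groups on C2 were expected to keep that contact long.

How high should the pass be? The forecaster reasoned that a reactive dipole and an electron-poor alkene should leave a small electronic barrier. The forecaster reasoned that organizing the two partners would cost freedom and that building the quaternary centre at C2 would add a penalty.

What should the saddle point look like? A low barrier for a strongly exergonic ring formation should give a structure close to the separated partners, so the forecaster judged the transition state early.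

Now the contacts themselves. The optimised saddle point has a single imaginary frequency of 179i cm-1. Between C8 and C4 the calculation finds a C8-C4 distance of 2.38 Å at the transition state. The forecast of 2.15 Å for C8-C4 was 0.23 Å too short. The closed ring has a C8-C4 distance of 1.52 Å at the product end of the path.

The contact at the quaternary carbon comes next. The optimised structure has a C9-C2 distance of 2.73 Å at the transition state. The forecast of 2.55 Å for C9-C2 was 0.18 Å too short. The closed ring has a C9-C2 distance of 1.56 Å at the product end of the path.

How far have the bonds come at the saddle point? By bond order is meant the Wiberg bond order in the IAO basis, by charge the IAO charge, at B3LYP-D3(BJ)/def2-SVP. The two new bonds appear as C8-C4 with a bond order of 0.24 at the transition state and C9-C2 with a bond order of 0.15. The bonds already present in the partners appear as C4-C2 with a bond order of 1.68 and C9-N5 with a bond order of 1.51. The two forming bonds have made 17% of their change in bond order on average. The blind forecast that the transition state would be early holds: the transition state is early.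

How evenly do the two new bonds move? The pair shows a synchronicity of 0.79 at the transition state. C8-C4 makes up 52% of the stretching of the two forming bonds in the imaginary mode, and C9-C2 makes up 48% of the stretching of the two forming bonds in the imaginary mode.

Does charge pass between the partners? Partner A has given up 0.19 e of charge at the transition state, and partner B has taken up 0.19 e of charge at the transition state. On the nitrile carbon, the calculation has C8 with a charge of -0.06 e at the reactant end of the path and C8 with a charge of 0.05 e at the transition state.

What remains is the energy. What follows is free energy (harmonic, 1 atm) at ωB97M-V/def2-TZVP on geometries from B3LYP-D3(BJ)/def2-SVP in the gas phase, with each barrier counted from the complex of the two partners, wherever nothing else is named. Reshaping the partners comes first in this account: the electronic distortion energy of partner B at B3LYP-D3(BJ)/def2-SVP in the gas phase, 4.5 kcal/mol, is smaller than that of partner A, 5.9 kcal/mol. Once they are in that shape, the two partners meet with an electronic interaction energy of -17.5 kcal/mol between the two distorted partners at the transition state at B3LYP-D3(BJ)/def2-SVP in the gas phase. The step as a whole comes with a reaction energy of -66.4 kcal/mol in free energy (harmonic, 1 atm) between the minima at the two ends of the path at ωB97M-V/def2-TZVP//B3LYP-D3(BJ)/def2-SVP in the gas phase. The pass itself stands at a barrier of 5.8 kcal/mol in free energy (harmonic, 1 atm) above the complex of the two partners at ωB97M-V/def2-TZVP//B3LYP-D3(BJ)/def2-SVP in the gas phase. The blind forecast of 14.0 kcal/mol for the barrier in free energy (harmonic, 1 atm) above the complex of the two partners at ωB97M-V/def2-TZVP//B3LYP-D3(BJ)/def2-SVP in the gas phase was 8.2 kcal/mol too high.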